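Which bonds have to be made and broken in `C[CH:3]=[N+:4]=[N-:1].C/[N:7]=[CH:2]/CC(F)F>>C[C@H:3]1[N:4]=[N:1][N:7](C)[C@@H:2]1CC(F)F`? C3-C2 forms, and N1-N7 forms. Nothing is drawn as breaking outright, yet C3-N4 drops to a single bond, and C2-N7 drops to a single bond. C3 carries a methyl group, N7 carries a methyl group, and C2 carries the fluorinated side chain. The product is a five-membered ring of C3, N4, N1, N7 and C2.

The step drawn here, read from left to right, is a 1,3-dipolar cycloaddition of a diazo compound to an imine.

Before trusting any barrier for this change, a sceptic has to ask some plain things. Which kind of energy does the figure use? From which zero is it counted? How far does it move when either choice changes?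

A reference comes first. In the calculation, what follows is electronic energy at ωB97M-V/def2-TZVP on geometries from B3LYP-D3(BJ)/def2-SVP in the gas phase wherever nothing else is named, with each barrier counted from the separated molecules. On that footing the step has a barrier in electronic energy above the separated molecules at ωB97M-V/def2-TZVP//B3LYP-D3(BJ)/def2-SVP in the gas phase that comes to 14.8 kcal/mol.

Is a bare electronic energy enough? Zero-point energy is the vibrational energy that a molecule keeps even in its lowest state, and a bare electronic energy leaves it out. Once that term enters the count, the step has a barrier in electronic energy with zero-point energy above the separated molecules at ωB97M-V/def2-TZVP//B3LYP-D3(BJ)/def2-SVP in the gas phase that comes to 16.7 kcal/mol.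

What does enthalpy give? The calculation finds a barrier in enthalpy above the separated molecules at ωB97M-V/def2-TZVP//B3LYP-D3(BJ)/def2-SVP in the gas phase that comes to 15.7 kcal/mol.

Two further choices have to be named. Taken with harmonic modes, the step shows a barrier in free energy (harmonic, 1 atm) above the separated molecules at ωB97M-V/def2-TZVP//B3LYP-D3(BJ)/def2-SVP in the gas phase that comes to 30.4 kcal/mol. With low modes after Grimme, the step shows a barrier in free energy (low modes after Grimme, 1 atm) above the separated molecules at ωB97M-V/def2-TZVP//B3LYP-D3(BJ)/def2-SVP in the gas phase that comes to 30.5 kcal/mol.

What does the standard state do? The step then shows a barrier in free energy (harmonic, 1 M) above the separated molecules at ωB97M-V/def2-TZVP//B3LYP-D3(BJ)/def2-SVP in the gas phase that comes to 28.5 kcal/mol. Beside that stands a barrier in free energy (low modes after Grimme, 1 M) above the separated molecules at ωB97M-V/def2-TZVP//B3LYP-D3(BJ)/def2-SVP in the gas phase that comes to 28.6 kcal/mol.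

One question remains open: the zero itself. Every barrier so far starts from the separated molecules. The two partners also meet in a complex, the minimum at the reactant end of the path, and that minimum is a starting point of its own. From there the step has a barrier in electronic energy above the complex of the two partners at ωB97M-V/def2-TZVP//B3LYP-D3(BJ)/def2-SVP in the gas phase that comes to 18.9 kcal/mol. The same saddle point also carries a barrier in free energy (harmonic, 1 M) above the complex of the two partners at ωB97M-V/def2-TZVP//B3LYP-D3(BJ)/def2-SVP in the gas phase that comes to 24.3 kcal/mol.

How far apart do the two zeros lie?

Counted from the complex of the two partners the barrier in electronic energy at B3LYP-D3(BJ)/def2-SVP in the gas phase is 6.3 kcal/mol higher than counted from the separated molecules. The depth of the complex is no sharp number here: in a double-zeta basis close partners borrow each other's basis functions, and that lowers both the complex and the transition state by a few kcal/mol against the separated molecules.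

Where does the step lead? The step has a -22.6 kcal/mol reaction energy in electronic energy between the minima at the two ends of the path at B3LYP-D3(BJ)/def2-SVP in the gas phase. The path shows a -26.9 kcal/mol reaction energy in electronic energy between the minima at the two ends of the path at ωB97M-V/def2-TZVP//B3LYP-D3(BJ)/def2-SVP in the gas phase.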